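`C[C:3](=O)[O:4][N-:6][C:8](=[O:9])[CH:1]1CCC1`

A: Start with the atoms as drawn. N6 carries the formal negative charge and has two neighbours: O4 of an acetoxy group and the carbonyl carbon C8. C8 bears O9 and the ring carbon C1 of a cyclobutyl group.

B: And the whole step, written out?

A: Here it is: `C[C:3](=O)[O:4][N-:6][C:8](=[O:9])[CH:1]1CCC1>>C[C:3](=O)[O-:4].C1C[CH:1]([N:6]=[C:8]=[O:9])C1`

B: Which bonds change?

A: C1-N6 forms, C1-C8 breaks and N6-O4 breaks, which frees acetate. C8-N6 rises to a double bond, and the ring ends up on nitrogen in an isocyanate.

A: The step drawn here, read from left to right, is a Lossen rearrangement of an O-acyl hydroxamate anion to an isocyanate and a carboxylate ion.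

B: What would one expect from these structures alone, with no calculation at hand?

A: The forecaster reasoned that the nitrogen-oxygen bond was weak and that a carboxylate was a well stabilised anion to expel. The forecaster argued that the isocyanate would be a stable product. It expected a step that ran downhill.

B: And the climb?

A: The forecaster judged the ring carbon a reasonably good migrating group. The forecaster reasoned that the migration still had to stretch two bonds in concert. It thought the continuum would ease the saddle point.

B: How high does the climb come out?

A: One convention first: unless something else is named, an energy here is an electronic energy at ωB97M-V/def2-TZVP on geometries from B3LYP-D3(BJ)/ma-def2-SVP (with p functions on hydrogen) in a conductor-like polarizable continuum model of water, and a barrier is counted from the reactant at its lowest located minimum; the geometries were optimised in that medium too. The calculation gives a barrier in electronic energy above the reactant at its lowest located minimum at ωB97M-V/def2-TZVP//B3LYP-D3(BJ)/ma-def2-SVP (with p functions on hydrogen) in a conductor-like polarizable continuum model of water that comes to 28.9 kcal/mol.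

B: The blind forecast of 24.0 kcal/mol for the barrier in electronic energy above the reactant at its lowest located minimum at ωB97M-V/def2-TZVP//B3LYP-D3(BJ)/ma-def2-SVP (with p functions on hydrogen) in a conductor-like polarizable continuum model of water came out 4.9 kcal/mol too low. That is the bare electronic energy. What comes next?

A: Zero-point energy brings a barrier in electronic energy with zero-point energy above the reactant at its lowest located minimum at ωB97M-V/def2-TZVP//B3LYP-D3(BJ)/ma-def2-SVP (with p functions on hydrogen) in a conductor-like polarizable continuum model of water that comes to 26.0 kcal/mol.

B: Enthalpy?

A: Enthalpy yields a barrier in enthalpy above the reactant at its lowest located minimum at ωB97M-V/def2-TZVP//B3LYP-D3(BJ)/ma-def2-SVP (with p functions on hydrogen) in a conductor-like polarizable continuum model of water that comes to 26.7 kcal/mol.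

B: And free energy?

A: The harmonic treatment gives a barrier in free energy (harmonic, 1 atm) above the reactant at its lowest located minimum at ωB97M-V/def2-TZVP//B3LYP-D3(BJ)/ma-def2-SVP (with p functions on hydrogen) in a conductor-like polarizable continuum model of water that comes to 23.9 kcal/mol. With the other standard state we have a barrier in free energy (harmonic, 1 M) above the reactant at its lowest located minimum at ωB97M-V/def2-TZVP//B3LYP-D3(BJ)/ma-def2-SVP (with p functions on hydrogen) in a conductor-like polarizable continuum model of water that comes to 23.9 kcal/mol.

B: What does the treatment of low modes after Grimme do?

A: It places each vibration's entropy between that of a harmonic oscillator and that of a free rotor, the softer the vibration the closer to the rotor, while zero-point energy and enthalpy stay harmonic.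

B: And its result for this saddle point?

A: That treatment gives a barrier in free energy (low modes after Grimme, 1 atm) above the reactant at its lowest located minimum at ωB97M-V/def2-TZVP//B3LYP-D3(BJ)/ma-def2-SVP (with p functions on hydrogen) in a conductor-like polarizable continuum model of water that comes to 24.8 kcal/mol. Its counterpart in the other standard state is a barrier in free energy (low modes after Grimme, 1 M) above the reactant at its lowest located minimum at ωB97M-V/def2-TZVP//B3LYP-D3(BJ)/ma-def2-SVP (with p functions on hydrogen) in a conductor-like polarizable continuum model of water that comes to 24.8 kcal/mol.

B: Is there another place to start the count?

A: The minimum at the reactant end of the path is a starting point of its own. Counted from there, the calculation has a barrier in electronic energy above the minimum at the reactant end of the path at ωB97M-V/def2-TZVP//B3LYP-D3(BJ)/ma-def2-SVP (with p functions on hydrogen) in a conductor-like polarizable continuum model of water that comes to 28.9 kcal/mol.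

B: Where does the step lead?

A: The path ends at a reaction energy in electronic energy between the minima at the two ends of the path at ωB97M-V/def2-TZVP//B3LYP-D3(BJ)/ma-def2-SVP (with p functions on hydrogen) in a conductor-like polarizable continuum model of water that comes to -30.4 kcal/mol. Its two ends also show a reaction energy in electronic energy between the minima at the two ends of the path at B3LYP-D3(BJ)/ma-def2-SVP (with p functions on hydrogen) in a conductor-like polarizable continuum model of water that comes to -35.7 kcal/mol. The separate molecules give a reaction energy in electronic energy between the separate, relaxed molecules of the two sides at ωB97M-V/def2-TZVP//B3LYP-D3(BJ)/ma-def2-SVP (with p functions on hydrogen) in a conductor-like polarizable continuum model of water that comes to -27.5 kcal/mol.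

B: The blind forecast of -30.0 kcal/mol for the reaction energy in electronic energy between the separate, relaxed molecules of the two sides at ωB97M-V/def2-TZVP//B3LYP-D3(BJ)/ma-def2-SVP (with p functions on hydrogen) in a conductor-like polarizable continuum model of water came out 2.5 kcal/mol too low.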